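Notes to self. In `C[CH:8]([NH:3][N:2]=O)[NH:5]N>>[H]/[N:3]=[CH:8]/C.N[NH:5][N:2]=O`, C8 carries a methyl group, one hydrogen and two nitrogens, N3 and N5. N3 holds one hydrogen and the nitroso nitrogen N2, which is doubly bonded to its oxygen. N5 holds one hydrogen and a terminal amino group. Reading across the arrow, the nitroso group ends up on N5: N5-N2 forms, N3-N2 breaks, C8-N5 breaks, and C8-N3 rises to a double bond. Two products leave the step: an imine with the methyl group on its carbon, and a chain of three nitrogens with the oxygen on the end nitrogen. At the saddle point the reacting atoms C8, N3, N2 and N5 form a ring of four atoms.

The saddle point and the minima on both sides were optimised at B3LYP-D3(BJ)/def2-SVP in gas phase. The other levels are B3LYP/def2-SVP, M06-2X/def2-TZVP and ωB97M-V/def2-TZVP, each a single point on those geometries. What does the barrier to this rearrangement come to at each level? How far apart do the levels put it? And which sign does the reaction energy take at each of them?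

Energies are given in electronic energy at B3LYP-D3(BJ)/def2-SVP in the gas phase, unless something else is named, and a barrier is counted from the minimum at the reactant end of the path. Start with the level that keeps the basis set: going from B3LYP-D3(BJ)/def2-SVP to B3LYP/def2-SVP//B3LYP-D3(BJ)/def2-SVP, in electronic energy in the gas phase, moves the barrier, counted from the minimum at the reactant end of the path, by 0.2 kcal/mol, which counts as about the same. Now both the functional and the basis set change: going from B3LYP-D3(BJ)/def2-SVP to M06-2X/def2-TZVP//B3LYP-D3(BJ)/def2-SVP, in electronic energy in the gas phase, raises the barrier, counted from the minimum at the reactant end of the path, by 9.5 kcal/mol. Another functional on that same basis set comes next: going from B3LYP-D3(BJ)/def2-SVP to ωB97M-V/def2-TZVP//B3LYP-D3(BJ)/def2-SVP, in electronic energy in the gas phase, raises the barrier, counted from the minimum at the reactant end of the path, by 7.3 kcal/mol.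

Then the barriers themselves, in the same order: the barrier in electronic energy above the minimum at the reactant end of the path in the gas phase, always with the saddle point and the minima on both sides as optimised at B3LYP-D3(BJ)/def2-SVP, comes to 51.8 kcal/mol at B3LYP-D3(BJ)/def2-SVP, 52.0 kcal/mol at B3LYP/def2-SVP, 61.2 kcal/mol at M06-2X/def2-TZVP and 59.0 kcal/mol at ωB97M-V/def2-TZVP.

Now the two ends of the path, the imine and its partner on one side and the starting molecule on the other. The calculation has a -1.2 kcal/mol reaction energy in electronic energy between the minima at the two ends of the path at B3LYP-D3(BJ)/def2-SVP in the gas phase. Beside it stands a -4.0 kcal/mol reaction energy in electronic energy between the minima at the two ends of the path at B3LYP/def2-SVP//B3LYP-D3(BJ)/def2-SVP in the gas phase. Next comes a 2.3 kcal/mol reaction energy in electronic energy between the minima at the two ends of the path at M06-2X/def2-TZVP//B3LYP-D3(BJ)/def2-SVP in the gas phase. The list closes with a 0.4 kcal/mol reaction energy in electronic energy between the minima at the two ends of the path at ωB97M-V/def2-TZVP//B3LYP-D3(BJ)/def2-SVP in the gas phase.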